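`FC(F)(F)[C:6]([CH:3]=[CH2:9])=[CH2:1].C[C:2]#[C:4]C#N`

What does the barrier of this ring closure do when the group on C6 of the diene is trifluoromethyl in place of fluoro?

Where does that group sit? The trifluoromethyl member is `FC(F)(F)[C:6]([CH:3]=[CH2:9])=[CH2:1].C[C:2]#[C:4]C#N>>C[C:2]1=[C:4](C#N)[CH2:1][C:6](C(F)(F)F)=[CH:3][CH2:9]1`, and the fluoro member is `F[C:6]([CH:3]=[CH2:9])=[CH2:1].C[C:2]#[C:4]C#N>>C[C:2]1=[C:4](C#N)[CH2:1][C:6](F)=[CH:3][CH2:9]1`. Everything outside the group on C6 is the same in the two drawings. The second molecule carries a methyl group on C2 and a cyano group on C4. Two bonds form, C9-C2 and C1-C4, and a ring of six atoms closes. C3-C6 rises to a double bond, while C6-C1 and C9-C3 each drop to a single bond.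

C6 takes part in neither new bond, yet it is joined directly to C1, an end of C1-C4. C9, an end of C9-C2, is reached from C6 through C3. The change therefore sits next to a reacting atom. Does the barrier move at all, and which way? Is C1-C4, the new bond beside the group, at a different length in the two transition states? And what of C9-C2?

How high is the barrier in each member? Energies are given in electronic energy at ωB97M-V/def2-TZVP//B3LYP-D3(BJ)/def2-SVP in the gas phase and a barrier is counted from the separated molecules, unless something else is named. In the calculation, from the fluoro member to the trifluoromethyl member the barrier in electronic energy above the separated molecules at ωB97M-V/def2-TZVP//B3LYP-D3(BJ)/def2-SVP in the gas phase goes down by 2.9 kcal/mol, from 24.6 kcal/mol to 21.7 kcal/mol.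

Now the saddle points, starting at the new bond beside the group. How long is C1-C4 in each? C1-C4 at the transition state of the fluoro member, 2.42 Å, is longer than that bond at the transition state of the trifluoromethyl member, 2.38 Å.

And how does C9-C2 stand against C1-C4 within each member? C1-C4 at the transition state of the fluoro member, 2.42 Å, is longer than C9-C2, 2.19 Å. On the trifluoromethyl side, C9-C2 at the transition state of the trifluoromethyl member, 2.22 Å, is shorter than C1-C4, 2.38 Å.

For the next question, bond orders are Wiberg bond orders in the IAO basis, at B3LYP-D3(BJ)/def2-SVP. How far have the two forming bonds come at the saddle point, and how evenly? The two members are about the same in the mean share of their change in bond order that the two forming bonds have made and the synchronicity, all at the transition state. As for the place of the saddle point on the path, the transition state is early in both members.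

Where does the step end? Each member ends in a ring of six atoms that keeps its group on C6, with double bonds at C3-C6 and C2-C4. The reaction energy in electronic energy between the separate, relaxed molecules of the two sides at ωB97M-V/def2-TZVP//B3LYP-D3(BJ)/def2-SVP in the gas phase for the fluoro member, -63.9 kcal/mol, is higher than that for the trifluoromethyl member, -66.7 kcal/mol.

How far does the effect on the barrier hang on the method? The barrier in electronic energy above the separated molecules at B3LYP-D3(BJ)/def2-SVP in the gas phase for the trifluoromethyl member, 16.9 kcal/mol, is lower than that for the fluoro member, 19.4 kcal/mol.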